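The reaction `COC(=O)[N-:3][N+:2](C)=[CH2:4].CO[C:9](C)=[CH2:7]>>COC(=O)[N:3]1[N:2](C)[CH2:4][C@:9](C)(OC)[CH2:7]1` calls for two new bonds, C4-C9 and N3-C7. C4-N2 drops to a single bond, and C9-C7 drops to a single bond as well. The step drawn here, read from left to right, is a 1,3-dipolar cycloaddition of an azomethine imine to an alkene.

On the left, N2 carries the formal positive charge, a methyl group and the methylene end C4, while its neighbour N3 carries the formal negative charge and the ester group. In the alkene, C9 bears a methyl group and a methoxy group, and C7 is a methylene end. The product joins C4 to C9 and N3 to C7, so a five-membered ring closes, built from N2, N3, C7, C9 and C4. In that ring, C9 holds both its methyl and its methoxy group, N2 keeps its methyl group and N3 keeps its ester group.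

The saddle point for this step has the endo shape. It was optimised, along with the minima on both sides, at B3LYP-D3(BJ)/def2-SVP, and every other level named here is a single point on those geometries. Two questions are open. How high is the barrier, and what is the energy of the reaction? And what does each further level give for those two quantities?

What follows is electronic energy at B3LYP-D3(BJ)/def2-SVP in the gas phase, with each barrier counted from the separated molecules, wherever nothing else is named. The calculation finds a barrier of 9.2 kcal/mol above the separated molecules, in electronic energy at B3LYP-D3(BJ)/def2-SVP in the gas phase. The reaction itself comes with a -43.1 kcal/mol reaction energy between the separate, relaxed molecules of the two sides, in electronic energy at B3LYP-D3(BJ)/def2-SVP in the gas phase.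

Now for the further levels, beginning with the one that has the same basis set as the geometry's own level. What is the barrier there? The step has a barrier of 18.3 kcal/mol above the separated molecules, in electronic energy at B3LYP/def2-SVP//B3LYP-D3(BJ)/def2-SVP in the gas phase. For the overall reaction, the figure is a -33.7 kcal/mol reaction energy between the separate, relaxed molecules of the two sides, in electronic energy at B3LYP/def2-SVP//B3LYP-D3(BJ)/def2-SVP in the gas phase. Going from B3LYP-D3(BJ)/def2-SVP to B3LYP/def2-SVP//B3LYP-D3(BJ)/def2-SVP, in electronic energy in the gas phase, raises the barrier, counted from the separated molecules, by 9.1 kcal/mol.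

The basis set is the next variable: the next level differs from the geometry's own level in that alone. What does the saddle point cost with this basis set? The answer is a barrier of 14.5 kcal/mol above the separated molecules, in electronic energy at B3LYP-D3(BJ)/def2-TZVP//B3LYP-D3(BJ)/def2-SVP in the gas phase. The overall reaction stands at a -33.7 kcal/mol reaction energy between the separate, relaxed molecules of the two sides, in electronic energy at B3LYP-D3(BJ)/def2-TZVP//B3LYP-D3(BJ)/def2-SVP in the gas phase. Going from B3LYP-D3(BJ)/def2-SVP to B3LYP-D3(BJ)/def2-TZVP//B3LYP-D3(BJ)/def2-SVP, in electronic energy in the gas phase, raises the barrier, counted from the separated molecules, by 5.3 kcal/mol.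

One level remains. It returns to the basis set of the optimisation and brings in a different functional. For the same saddle point, the calculation arrives at a barrier of 8.0 kcal/mol above the separated molecules, in electronic energy at PBE0-D3(BJ)/def2-SVP//B3LYP-D3(BJ)/def2-SVP in the gas phase. The reaction has a -51.5 kcal/mol reaction energy between the separate, relaxed molecules of the two sides, in electronic energy at PBE0-D3(BJ)/def2-SVP//B3LYP-D3(BJ)/def2-SVP in the gas phase. Going from B3LYP-D3(BJ)/def2-SVP to PBE0-D3(BJ)/def2-SVP//B3LYP-D3(BJ)/def2-SVP, in electronic energy in the gas phase, lowers the barrier, counted from the separated molecules, by 1.2 kcal/mol. Endo and exo go by the alkene's methyl group here, and not by its ether group. Outside that comparison, ωB97M-V/def2-TZVP, which benchmarks usually find more accurate, gives this step a barrier of 15.3 kcal/mol and a reaction energy of -45.0 kcal/mol on the same geometries.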